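The bonds that have to change stand in `C1C[C:2]([CH:7]=[CH2:9])=[CH:4]C1.NC(=O)[CH:5]=[CH2:8]>>NC(=O)[C@H:5]1[C@H:4]2CCC[C:2]2=[CH:7][CH2:9][CH2:8]1`: C9-C8 forms and C4-C5 forms, both of them new. Among the bonds already drawn, C2-C4 drops to a single bond, C9-C7 drops to a single bond, C8-C5 drops to a single bond, and C7-C2 rises to a double bond. As drawn, from left to right, this step is a Diels-Alder reaction. At the saddle point the reacting atoms form a ring of six atoms, and the shape is endo.

We take the saddle point and the minima on both sides from one optimisation, at B3LYP-D3(BJ)/def2-SVP in gas phase, and every other level we write up here is a single point on those geometries. Two questions stay open for us. How high is the barrier at the level of the geometries? And how far does that number differ from level to level?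

Unless something else is named, an energy here is an electronic energy at B3LYP-D3(BJ)/def2-SVP in the gas phase and a barrier is counted from the separated molecules. Our opening entry on the board is an 8.1 kcal/mol barrier above the separated molecules, in electronic energy at B3LYP-D3(BJ)/def2-SVP in the gas phase. For the whole step the calculation has a reaction energy that comes to -44.4 kcal/mol between the separate, relaxed molecules of the two sides, in electronic energy at B3LYP-D3(BJ)/def2-SVP in the gas phase.

Now we keep the functional and swap the basis set. That leaves us with a 12.9 kcal/mol barrier above the separated molecules, in electronic energy at B3LYP-D3(BJ)/def2-TZVP//B3LYP-D3(BJ)/def2-SVP in the gas phase. Going from B3LYP-D3(BJ)/def2-SVP to B3LYP-D3(BJ)/def2-TZVP//B3LYP-D3(BJ)/def2-SVP, in electronic energy in the gas phase, raises the barrier, counted from the separated molecules, by 4.8 kcal/mol. The same swap brings a reaction energy that comes to -36.1 kcal/mol between the separate, relaxed molecules of the two sides, in electronic energy at B3LYP-D3(BJ)/def2-TZVP//B3LYP-D3(BJ)/def2-SVP in the gas phase.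

We turn to a different functional, and its entry is a 10.9 kcal/mol barrier above the separated molecules, in electronic energy at M06-2X/6-31G(d)//B3LYP-D3(BJ)/def2-SVP in the gas phase. Going from B3LYP-D3(BJ)/def2-SVP to M06-2X/6-31G(d)//B3LYP-D3(BJ)/def2-SVP, in electronic energy in the gas phase, raises the barrier, counted from the separated molecules, by 2.8 kcal/mol. Its reaction entry is a reaction energy that comes to -49.2 kcal/mol between the separate, relaxed molecules of the two sides, in electronic energy at M06-2X/6-31G(d)//B3LYP-D3(BJ)/def2-SVP in the gas phase.

We hold that functional and change the basis set, and here we write a 12.9 kcal/mol barrier above the separated molecules, in electronic energy at M06-2X/6-311+G(d,p)//B3LYP-D3(BJ)/def2-SVP in the gas phase. Going from B3LYP-D3(BJ)/def2-SVP to M06-2X/6-311+G(d,p)//B3LYP-D3(BJ)/def2-SVP, in electronic energy in the gas phase, raises the barrier, counted from the separated molecules, by 4.8 kcal/mol. Beside it goes a reaction energy that comes to -44.5 kcal/mol between the separate, relaxed molecules of the two sides, in electronic energy at M06-2X/6-311+G(d,p)//B3LYP-D3(BJ)/def2-SVP in the gas phase.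

Two levels remain on our list, each with its own functional and basis set. The board now carries a 12.2 kcal/mol barrier above the separated molecules, in electronic energy at ωB97X-D/def2-SVP//B3LYP-D3(BJ)/def2-SVP in the gas phase. Going from B3LYP-D3(BJ)/def2-SVP to ωB97X-D/def2-SVP//B3LYP-D3(BJ)/def2-SVP, in electronic energy in the gas phase, raises the barrier, counted from the separated molecules, by 4.1 kcal/mol. Next to that stands a reaction energy that comes to -52.2 kcal/mol between the separate, relaxed molecules of the two sides, in electronic energy at ωB97X-D/def2-SVP//B3LYP-D3(BJ)/def2-SVP in the gas phase.

The remaining column holds a 15.8 kcal/mol barrier above the separated molecules, in electronic energy at ωB97M-V/def2-TZVP//B3LYP-D3(BJ)/def2-SVP in the gas phase. Going from B3LYP-D3(BJ)/def2-SVP to ωB97M-V/def2-TZVP//B3LYP-D3(BJ)/def2-SVP, in electronic energy in the gas phase, raises the barrier, counted from the separated molecules, by 7.7 kcal/mol. The entry that completes the board is a reaction energy that comes to -44.4 kcal/mol between the separate, relaxed molecules of the two sides, in electronic energy at ωB97M-V/def2-TZVP//B3LYP-D3(BJ)/def2-SVP in the gas phase.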